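In `C/[C:2]([O:7][CH:8]=O)=[CH:5]\N>>C[C:2](=[O:7])[CH:5](N)[CH:8]=O`, is C8-C5 the bond to be made and C8-O7 the bond to be broken, and what else changes?

Yes, and two further bonds change their order. Sorted by what happens to the bonds, this step stands with steps that start from one molecule, from a public data set, recomputed at one level, in which likewise a carbon-carbon bond forms, a carbon-oxygen bond breaks, a carbon-oxygen single bond becomes a double bond and a carbon-carbon double bond becomes a single bond. Of a structure only the changing bonds, and which of them have an atom in common, decide on membership; 10 non-hydrogen atoms is the largest member's size.

Take the reactant first. It is the formate ester of an enol. C2 carries a methyl group, the ester oxygen O7 and a double bond to C5, and C5 carries an amino group and one hydrogen. O7 links C2 to C8, the formyl carbon, which bears one hydrogen and a doubly bonded oxygen. C8-O7 breaks, C8-C5 forms, C2-O7 rises to a double bond and C2-C5 drops to a single bond, all in the same step. At the saddle point of this step, C2, O7, C8 and C5 form a ring of four atoms. The product is a keto aldehyde. New in it are the ketone at C2, where O7 now bears C2 alone, and the bond from C5 to the formyl carbon. C8 now bears C5 in place of O7, and C5 bears the amino group, one hydrogen, C2 and C8.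

The two barriers are taken from the minimum at the reactant end of the path; one level serves throughout, B3LYP-D3(BJ)/def2-SVP, for geometries and harmonic frequencies too; free energies are for an ideal gas at 1 atm, 298.15 K; in this class one molecule passes through the saddle point. From electronic to Gibbs free energy a barrier adds three changes: zero-point energy, thermal enthalpy, and entropy times minus the temperature. A correction of -1.6 kcal/mol leads from this step's barrier of 50.9 kcal/mol in electronic energy to 49.3 kcal/mol in free energy. -1.8 kcal/mol is the median correction over 79 of the class's steps, and -3.5 kcal/mol to -0.3 kcal/mol holds four in five of them; the step told here lies inside that range. For a further step of the class: its electronic barrier less 1.8 kcal/mol, margin 1.7 kcal/mol: enough in at least four of five counted steps. The rule's answer for this step is 49.1 kcal/mol, the calculated barrier 49.3 kcal/mol; they part by 0.2 kcal/mol: inside the margin.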